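Question: what happens, bond by bond, when the diazo compound adds to the alkyne that carries an ethoxy group, and how high is the barrier on the way?

Answer: read the structures of `[CH2:5]=[N+:9]=[N-:6].CCO[C:4]#[CH:2]>>CCO[C:4]1=[CH:2][CH2:5][N:9]=[N:6]1` atom by atom. The alkyne has two reacting carbons: C4 bears the ethoxy group through its oxygen, and C2 at the other end bears one hydrogen. The diazo compound is a chain of three atoms. C5 is a methylene end with two hydrogens, N9 in the middle carries the formal positive charge, and N6 at the far end carries the formal negative charge.

As drawn, from left to right, this step is a 1,3-dipolar cycloaddition of a diazo compound to an alkyne.

Two new bonds are drawn: C5-C2 forms between the methylene end and the alkyne carbon with the hydrogen, and N6-C4 forms between the terminal nitrogen and the carbon with the ethoxy group. As drawn, C5-N9 drops to a single bond, and C2-C4, a triple bond in the alkyne, is a double bond in the product. N9-N6 is drawn double on both sides of the arrow. The ring of the drawn product holds five atoms: C4, C2, C5, N9 and N6. In that ring C4 bears the oxygen, C2 bears the hydrogen, and C5 is a methylene group between C2 and N9.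

Three things are open: where the transition state lies, how high it stands, and what the two new bonds look like on the way.

What follows is electronic energy at B3LYP-D3(BJ)/def2-SVP in the gas phase, with each barrier counted from the complex of the two partners, wherever nothing else is named. By bond order is meant the Wiberg bond order in the IAO basis. The path runs in one stage.

Where on the path does the transition state lie? The transition state lies at 25% of the stretch of the path in which the bonds change.

How high does it stand? The calculation finds an 18.7 kcal/mol barrier above the complex of the two partners, in electronic energy at B3LYP-D3(BJ)/def2-SVP in the gas phase. Beside this stands a 21.5 kcal/mol barrier above the complex of the two partners, in electronic energy at ωB97M-V/def2-TZVP//B3LYP-D3(BJ)/def2-SVP in the gas phase.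

Is this transition state early or late? At the transition state the two forming bonds stand, on average, at 24% of their change in bond order; under 40% counts as early and over 60% as late, so it is early; the per cent of the stretch measures something else, the place on the way.

The bonds to look at next are C5-C2 and N6-C4, with C2 and C4 as the alkyne carbons. 51% into the stretch of the path in which the bonds change, the electronic energy at B3LYP-D3(BJ)/def2-SVP in the gas phase stands at 0.5 kcal/mol above the complex of the two partners; C5-C2 is 1.85 Å long (bond order 0.78), N6-C4 is 2.25 Å long (0.52).

Again the atoms to look at are C5, C2, N6 and C4. 98% into that stretch the energy stands at -52.7 kcal/mol; C5-C2 is 1.50 Å long (bond order 1.03), N6-C4 is 1.58 Å long (0.96).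

The point at 98% of that stretch is not the path's end: its energy stands 6.7 kcal/mol above the minimum at the product end of the path. The calculation gives a -59.4 kcal/mol reaction energy between the minima at the two ends of the path, in electronic energy at B3LYP-D3(BJ)/def2-SVP in the gas phase.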